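Begin with the groups on the reacting atoms, as drawn: `FC(F)(F)[C:9](=[NH:2])[O:5][CH2:1]/[CH:3]=[CH:4]/c1ccc(Cl)cc1>>FC(F)(F)[C:9]([NH:2][C@@H:4](c1ccc(Cl)cc1)[CH:3]=[CH2:1])=[O:5]`.

As drawn, from left to right, this step is a [3,3]-sigmatropic rearrangement of an allylic imidate to an amide (the Overman type).

What does C9 carry in the reactant? You find a trifluoromethyl group, a double bond to N2 and a single bond to O5. N2 bears one hydrogen and is otherwise bonded to C9 alone. From O5 the chain runs to C1, a methylene carbon, and on to C3, which carries one hydrogen and is joined by a double bond to C4. That double bond is drawn trans. And C4? It bears one hydrogen and a para-chlorophenyl group. So you are looking at an open-chain allylic imidate with the aryl group on the alkene carbon C4.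

Which bonds change? N2-C4 forms, joining the nitrogen to the carbon that carries the aryl group. O5-C1 breaks, and the allyl chain loses its link to oxygen. C9-O5 rises to a double bond, and N2-C9 drops to a single bond. Along the chain, C1-C3 rises to a double bond and C3-C4 drops to a single bond. At the saddle point the reacting atoms form a ring of six atoms, a chair.

What is new in the product? C9 is now a carbonyl carbon, still bearing its trifluoromethyl group, and N2 stands between C9 and C4 with its one hydrogen. C4 is a stereocentre as drawn, bearing N2, the para-chlorophenyl group, one hydrogen and C3. C1 is now the methylene end of a vinyl group on C4.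

Gas phase, electronic energies, barriers from the reactant at its lowest located minimum; the geometries come from B3LYP-D3(BJ)/def2-SVP.

+4.9 kcal/mol: by so much this step's barrier moves from B3LYP-D3(BJ)/def2-SVP, 31.0 kcal/mol, to ωB97M-V/def2-TZVP, 35.9 kcal/mol.

In its class, 85 steps computed alike, the same change comes to +5.4 kcal/mol in the median and to between +4.3 kcal/mol and +6.4 kcal/mol in eight of ten: this step lies inside that span.

In eight of ten or more of these steps the class's median, added to the barrier at B3LYP-D3(BJ)/def2-SVP, gave the barrier at ωB97M-V/def2-TZVP to within 1.1 kcal/mol: on a next step of the class computed alike allow for that much.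

Tried on this step: 36.4 kcal/mol expected, 35.9 kcal/mol found at ωB97M-V/def2-TZVP: off by 0.5 kcal/mol, inside the allowance.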